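At the reactant end of the path lie two partners. The first, `CC(C)[C:6]#[N+:5][O-:3]`, has an isopropyl group on C6; C6 is triple-bonded to N5, which carries a formal positive charge, and N5 is bonded to O3, which carries a formal negative charge. The second, `COC[C:9]#[N:2]`, has a methoxymethyl group on C9, and C9 is triple-bonded to N2. The change as drawn is `CC(C)[C:6]#[N+:5][O-:3].COC[C:9]#[N:2]>>COC[c:9]1[o:3][n:5][c:6](C(C)C)[n:2]1`. The step drawn here, read from left to right, is a 1,3-dipolar cycloaddition of a nitrile oxide to a cyano group. Set side by side, the drawn structures show two new bonds, C6-N2 and O3-C9. No atom leaves either partner, and all atoms of both end up in the one product `COC[c:9]1[n:2][c:6](C(C)C)[n:5][o:3]1`. That product holds a five-membered ring, in which O3 is bonded to N5 and C9, and C6 is bonded to N5 and N2. The triple bonds C6-N5 and N2-C9 of the partners stand as ring bonds in the product. The drawing of the product carries no formal charge on N5 or O3. The isopropyl group stays on C6 and the methoxymethyl group stays on C9.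

The drawn structures leave the energies open. Unless something else is named, an energy here is an electronic energy at B3LYP-D3(BJ)/def2-SVP in the gas phase and a barrier is counted from the complex of the two partners. For the bonds, by bond order is meant the Wiberg bond order in the IAO basis, by charge the IAO charge. The path has a single stage. What separates C6 from N2 and O3 from C9 at the start of the stretch in which the bonds change, and what energy belongs to that point? Once 1% of the stretch of the path in which the bonds change lies behind, the electronic energy at B3LYP-D3(BJ)/def2-SVP in the gas phase has come to 9.9 kcal/mol above the complex of the two partners; C6-N2 measures 2.42 Å (bond order 0.06), O3-C9 measures 2.45 Å (0.07).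

Where does the transition state lie? The transition state comes at 33% of the stretch of the path in which the bonds change. How high does it stand? The calculation gives a barrier that comes to 16.9 kcal/mol in electronic energy above the complex of the two partners at B3LYP-D3(BJ)/def2-SVP in the gas phase, and beside it stands a barrier that comes to 18.0 kcal/mol in electronic energy above the complex of the two partners at ωB97M-V/def2-TZVP//B3LYP-D3(BJ)/def2-SVP in the gas phase. How far have the forming bonds come there? At the transition state the two forming bonds stand, on average, at 23% of their change in bond order; under 40% counts as early and over 60% as late, so it is early; the per cent of the stretch measures something else, the place on the way. The two new bonds to read at that point are C6-N2 and O3-C9. Once 33% of the stretch of the path in which the bonds change lies behind, the electronic energy at B3LYP-D3(BJ)/def2-SVP in the gas phase has come to 16.9 kcal/mol above the complex of the two partners; C6-N2 measures 2.05 Å (bond order 0.31), O3-C9 measures 2.17 Å (0.24). The path goes on beyond the point at 33% of that stretch: the energy there is still 63.1 kcal/mol above the minimum at the product end of the path. The calculation finds a reaction energy that comes to -46.2 kcal/mol in electronic energy between the minima at the two ends of the path at B3LYP-D3(BJ)/def2-SVP in the gas phase.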